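A: First thought on seeing `[H]/N=[C:8](\N)[C:2](=C)[N:1]=[CH2:5]>>[H]/N=[C:8](\N)[CH2:5][N:1]=[C:2]=C`: a carbon group walks across three atoms. C8, which bears two nitrogens, leaves C2 and moves to C5. C8-C2 breaks and C8-C5 forms. C2-N1 rises to a double bond and C5-N1 drops to a single bond. C2 keeps its terminal methylene and ends up cumulated between that carbon and N1.

B: What did the forecaster make of that motion?

A: The forecaster reasoned that a concerted shift across three atoms would be awkward. It thought the migrating carbon would have to span the whole C2-N1-C5 unit as its own bonding changed.

B: Was any help expected from the groups around it?

A: The forecaster expected a small amount. It argued that the amidine nitrogens could ease partial positive character at C8. It expected the awkward geometry to decide the height of the barrier all the same.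

B: What shape was pictured for the transition state?

A: The forecaster reasoned that a migration between two carbon termini would keep the two partial bonds similar in length. It expected the breaking bond to be slightly longer than the forming one. The transition state was expected to sit centrally along the path.

B: Now to the calculation. How high is the climb?

A: What follows is electronic energy at ωB97M-V/def2-TZVP on geometries from B3LYP-D3(BJ)/def2-SVP in the gas phase wherever nothing else is named, with each barrier counted from the minimum at the reactant end of the path. Across the whole step the calculation gives a reaction energy of 2.3 kcal/mol in electronic energy between the minima at the two ends of the path at ωB97M-V/def2-TZVP//B3LYP-D3(BJ)/def2-SVP in the gas phase. The climb comes out as a barrier in electronic energy above the minimum at the reactant end of the path at ωB97M-V/def2-TZVP//B3LYP-D3(BJ)/def2-SVP in the gas phase that comes to 89.6 kcal/mol. The blind forecast of 45.0 kcal/mol for the barrier in electronic energy above the minimum at the reactant end of the path at ωB97M-V/def2-TZVP//B3LYP-D3(BJ)/def2-SVP in the gas phase was 44.6 kcal/mol too low.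

B: What about the bond that is lost?

A: It starts from a C8-C2 distance of 1.51 Å at the reactant end of the path and the saddle point has a C8-C2 distance of 1.89 Å at the transition state. The forecast of 2.15 Å for C8-C2 was 0.26 Å too long.

B: And the new bond?

A: It comes with a C8-C5 distance of 1.52 Å at the product end of the path and a C8-C5 distance of 2.02 Å at the transition state. The forecast of 2.10 Å for C8-C5 was 0.08 Å too long, which counts as a hit. Set side by side, C8-C2 at the transition state, 1.89 Å, is shorter than C8-C5, 2.02 Å. The forecast that the breaking bond would be slightly longer than the forming one does not hold.

B: Does the path pause anywhere on the way?

A: The path has a single stage.

B: How does the saddle point look in terms of bonding?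

A: By bond order is meant the Wiberg bond order in the IAO basis, by charge the IAO charge, at B3LYP-D3(BJ)/def2-SVP. The two bonds to the migrating carbon appear as C8-C2 with a bond order of 0.51 at the transition state and C8-C5 with a bond order of 0.44. In the chain beneath it stand C2-N1 with a bond order of 1.61 and C5-N1 with a bond order of 1.27.

B: How far has each of the first two travelled?

A: C8-C2 has covered 48% of the way to its product bond order, and C8-C5 has covered 46% of the way to its product bond order. Put as one comparison, C8-C2 and C8-C5 are about equally far along at the transition state. Across the pair, the two forming and breaking bonds have made 47% of their change in bond order on average at the transition state. On the position along the path, the blind forecast that the transition state would be central holds: the transition state is central.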